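`CC(=O)[C:7]1([N+:2](=[O:5])[O-:8])CCCC[CH2:1]1`

The reactant is built on a six-membered ring of carbon atoms. One ring carbon, C7, carries two groups, an acetyl group and a nitro group, so it bears no hydrogen. The nitrogen of the nitro group is N2, drawn with a formal positive charge; its oxygens are O5, drawn double to N2, and O8, drawn single with a formal negative charge. Next to C7 in the ring stands C1, a methylene carbon, and one of its two hydrogens is named H1. The reaction as drawn is `CC(=O)[C:7]1([N+:2](=[O:5])[O-:8])CCCC[CH2:1]1>>CC(=O)[C:7]1=[CH:1]CCCC1.[N:2](=[O:5])[OH:8]`.

The step drawn here, read from left to right, is a five-centre loss of nitrous acid from a nitroalkane.

Comparing the two sides, C7-N2 breaks, H1-C1 breaks and H1-O8 forms, which moves H1 from C1 onto O8. C1-C7 rises to a double bond in the ring, and the acetyl group stays on C7. N2 leaves the ring with O5 and O8. What remains open is how high the path climbs, where the transition state lies and in what order the bonds change.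

What follows is electronic energy at B3LYP-D3(BJ)/def2-SVP in the gas phase, with each barrier counted from the minimum at the reactant end of the path, wherever nothing else is named. Throughout, by bond order is meant the Wiberg bond order in the IAO basis. The atoms to look at on the climb are C7 and N2, and H1 between C1 and O8. Once 25% of the stretch of the path in which the bonds change lies behind, the electronic energy at B3LYP-D3(BJ)/def2-SVP in the gas phase has come to 19.6 kcal/mol above the minimum at the reactant end of the path; H1-O8 measures 2.13 Å (bond order 0.02), H1-C1 measures 1.10 Å (0.90), C7-N2 measures 1.93 Å (0.56).

Where does the transition state lie? The transition state comes at 80% of the stretch of the path in which the bonds change, and judged by how far the bond changes have come, the transition state is late. Do H1-C1 and H1-O8 change together or one after the other? Along the path H1-C1 and H1-O8 change together.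

The transition state has the s-cis shape: the non-reacting carbonyl group on C7 has its oxygen on the same side of its bond to C7 as the forming double bond C1-C7. The atoms to read there are again H1, C1, O8, C7 and N2. Once 80% of the stretch of the path in which the bonds change lies behind, the electronic energy at B3LYP-D3(BJ)/def2-SVP in the gas phase has come to 41.9 kcal/mol above the minimum at the reactant end of the path; H1-O8 measures 1.33 Å (bond order 0.37), H1-C1 measures 1.31 Å (0.45), C7-N2 measures 2.31 Å (0.17). The climb to that point is a barrier that comes to 41.9 kcal/mol above the minimum at the reactant end of the path, in electronic energy at B3LYP-D3(BJ)/def2-SVP in the gas phase. Beside it stands a barrier that comes to 46.5 kcal/mol above the minimum at the reactant end of the path, in electronic energy at ωB97M-V/def2-TZVP//B3LYP-D3(BJ)/def2-SVP in the gas phase.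

How does C7-N2 stand against the two bonds at H1 at the transition state? At the transition state, C7-N2 is further along than H1-C1, and at the transition state, H1-O8 is less advanced than C7-N2. The path has a single stage.

From the point at 80% of the stretch of the path in which the bonds change, the energy has 27.0 kcal/mol yet to fall to the minimum at the product end of the path. The step has a 14.9 kcal/mol reaction energy between the minima at the two ends of the path, in electronic energy at B3LYP-D3(BJ)/def2-SVP in the gas phase.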